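`COC(=O)[C:4]1(C(=O)OC)[CH2:7][N:8]1c1c(F)c(F)c(F)c(F)c1F`

In the reactant, C4 bears two methyl ester groups, C7 bears two hydrogens beside its ring bonds, and N8 bears a pentafluorophenyl group. The molecule is an aziridine: one nitrogen and two carbons close a three-membered ring. C4 is thus a quaternary carbon, bonded to two ester carbons and to both other ring atoms. C7 is a methylene carbon, and N8 is a tertiary amine nitrogen with three single bonds to carbon. The step is drawn as `COC(=O)[C:4]1(C(=O)OC)[CH2:7][N:8]1c1c(F)c(F)c(F)c(F)c1F>>COC(=O)[C-:4](C(=O)OC)[N+:8](c1c(F)c(F)c(F)c(F)c1F)=[CH2:7]`. Across the arrow, C4-C7 breaks. That is the one bond lost, and no new connection between atoms appears, so the ring opens and reactant and product are isomers. The ring becomes an open chain of three atoms, with N8 in the middle, C4 at one end and C7 at the other. N8 stays attached to C4 and keeps its pentafluorophenyl group. N8-C7 rises to a double bond. C7 is then a methylene end on N8, and N8 carries a formal positive charge as drawn. C4 carries a formal negative charge, and its two ester groups stay on it. The product, an azomethine ylide, is neutral overall, with the two formal charges on neighbouring atoms. Neither the ester groups nor the fluorinated ring change a bond as drawn: all the change lies in the three atoms of the old ring. The question for the calculation is then how high the saddle point between these two structures stands. Each number in a solvent rests on single points at the gas-phase geometries, in electronic energy at B3LYP-D3(BJ)/def2-SVP, and is set against the gas phase; the barrier is counted from the minimum at the reactant end of the path; up to 0.5 kcal/mol counts as about the same. In the calculation, the ring opening has a barrier of 33.2 kcal/mol in the gas phase. In acetonitrile the conductor-like model lowers the barrier by 2.5 kcal/mol and SMD lowers it by 1.4 kcal/mol. In toluene the conductor-like model lowers the barrier by 1.2 kcal/mol and SMD lowers it by 0.6 kcal/mol. In the conductor-like model the barrier comes out 1.3 kcal/mol lower in acetonitrile than in toluene. The charges are IAO charges. The labelled atoms are C4, C7 and N8 as drawn, and at them C4-C7 breaks and N8-C7 rises to a double bond. The labelled atoms bear 0.14 e less charge, whatever its sign, at the transition state than at the reactant end of the path. In every 100 steps computed alike whose labelled atoms bear over 0.10 e less charge, signs aside, at the transition state, acetonitrile in the conductor-like model lowers the barrier in 31, raises it in 34 and leaves it about the same in 35: this step belongs to the 31 with the lower barrier; in SMD acetonitrile lowers this step's barrier. For steps of this kind the more reliable ωB97M-V/def2-TZVP puts the gas-phase barrier about 8 kcal/mol higher than B3LYP-D3(BJ)/def2-SVP does, which would make it about 41 kcal/mol for this step.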